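I start with what is drawn. The reactant is `CCC(=O)/[CH:1]=[CH:9]/[CH2:3][O:2][CH:8]=[CH2:6]`. C1 carries the ethyl ketone group. C1 is double-bonded to C9, and C9 is joined to the methylene C3. C3 hangs on O2, and O2 sits on the vinyl unit of C8 and C6. That makes six atoms in a chain, with C6 and C1 as its ends.

The product is `CCC(=O)[C@@H:1]([CH2:6][CH:8]=[O:2])[CH:9]=[CH2:3]`. I go through the bonds. C6-C1 forms. O2-C3 breaks. C8-O2 rises to a double bond, which gives the aldehyde. C3-C9 rises to a double bond, which gives the terminal vinyl group. C6-C8 drops to a single bond. C9-C1 drops to a single bond. At the saddle point the reacting atoms make a ring of six atoms, a chair, with the ketone s-cis.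

Now the estimate from the structures alone. The forecaster reasoned that the ketone on C1 would stabilise negative character developing there. It thought that the s-cis arrangement should keep the conjugation at small cost. The barrier was therefore expected to come out somewhat below that of the unsubstituted parent ether. For the reaction energy, the forecaster argued that a carbon-oxygen double bond would replace a carbon-carbon double bond. It reasoned that a stronger carbon-carbon single bond would replace the carbon-oxygen single bond. It also expected the lost conjugation of the enone and of the enol ether to reduce the energy released.

I need a convention: barriers are counted from the reactant at its lowest located minimum; unless something else is named they are given in electronic energy, in the gas phase, at ωB97M-V/def2-TZVP//B3LYP-D3(BJ)/def2-SVP. For this saddle point the calculation finds a barrier in electronic energy above the reactant at its lowest located minimum at ωB97M-V/def2-TZVP//B3LYP-D3(BJ)/def2-SVP in the gas phase that comes to 34.7 kcal/mol. On the height of the climb: the blind forecast of 25.0 kcal/mol for the barrier in electronic energy above the reactant at its lowest located minimum at ωB97M-V/def2-TZVP//B3LYP-D3(BJ)/def2-SVP in the gas phase came out 9.7 kcal/mol too low. The blind forecast of -15.0 kcal/mol for the reaction energy in electronic energy between the separate, relaxed molecules of the two sides at ωB97M-V/def2-TZVP//B3LYP-D3(BJ)/def2-SVP in the gas phase came out 1.9 kcal/mol too high, which counts as a hit.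

That was the bare electronic number. I walk through the other kinds. Zero-point energy comes next: going from electronic energy to electronic energy with zero-point energy at B3LYP-D3(BJ)/def2-SVP in the gas phase lowers the barrier, counted from the reactant at its lowest located minimum, by 1.4 kcal/mol. The enthalpy of activation is the difference in enthalpy between the saddle point and the reactant, thermal terms included. Here going from electronic energy to enthalpy at B3LYP-D3(BJ)/def2-SVP in the gas phase lowers the barrier, counted from the reactant at its lowest located minimum, by 1.8 kcal/mol. I move on to free energy, and I get a barrier in free energy (harmonic, 1 atm) above the reactant at its lowest located minimum at ωB97M-V/def2-TZVP//B3LYP-D3(BJ)/def2-SVP in the gas phase that comes to 34.5 kcal/mol. With the low modes treated differently, the same saddle point has a barrier in free energy (low modes after Grimme, 1 atm) above the reactant at its lowest located minimum at ωB97M-V/def2-TZVP//B3LYP-D3(BJ)/def2-SVP in the gas phase that comes to 34.0 kcal/mol. The standard state remains, and there I find a barrier in free energy (low modes after Grimme, 1 M) above the reactant at its lowest located minimum at ωB97M-V/def2-TZVP//B3LYP-D3(BJ)/def2-SVP in the gas phase that comes to 34.0 kcal/mol.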